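`C[C:5](Cl)=[C:2]=O.[CH2:3]=[O:4]`

A methyl group and a chlorine atom sit on C5, the outer carbon of the ketene, and next to them stands C2, the central carbon, which carries only its carbonyl oxygen and its double bond to C5. The other partner is formaldehyde, with two hydrogens on the methylene end C3 and a double bond from C3 to O4. The reaction is drawn as `C[C:5](Cl)=[C:2]=O.[CH2:3]=[O:4]>>C[C@@:5]1(Cl)[C:2](=O)[O:4][CH2:3]1`. The product `C[C@:5]1(Cl)[CH2:3][O:4][C:2]1=O` contains a four-membered ring made of C5, C2, O4 and C3, in that sequence around the ring. Every atom of both partners stays in this ring compound: nothing leaves, no hydrogen moves, and the chlorine atom stays on C5. Two bonds form. C5-C3 joins the carbon bearing methyl and chlorine to the methylene carbon, and C2-O4 joins the central carbon to the formaldehyde oxygen, so the two partners are tied to each other at two places. In the same step C5-C2 drops to a single bond and C3-O4 drops to a single bond. The carbonyl oxygen on C2 stays doubly bonded, and with O4 attached, C2 is the carbonyl carbon of a cyclic ester, a lactone. C3 keeps its two hydrogens and has C5 and O4 as neighbours. C5 starts with three neighbours and a double bond; in the product it has four different groups: methyl, chlorine, the methylene carbon C3 and the carbonyl carbon C2. C5 is therefore a stereocentre, and the product is drawn as a single enantiomer. How high is the saddle point that links these structures? Each number in a solvent rests on single points at the gas-phase geometries, in electronic energy at B3LYP-D3(BJ)/def2-SVP, and is set against the gas phase; the barrier is counted from the complex of the two partners; up to 0.5 kcal/mol counts as about the same. For this step the calculation finds a barrier of 23.3 kcal/mol in the gas phase. C2 is the atom that ends up bonded to both oxygens. In acetonitrile the conductor-like model lowers the barrier by 1.1 kcal/mol and SMD lowers it by 2.3 kcal/mol. In toluene the conductor-like model lowers the barrier by 0.6 kcal/mol and SMD lowers it by 1.7 kcal/mol. Between the two solvents in the conductor-like model the barrier differs by 0.5 kcal/mol, which counts as about the same. By charge is meant the IAO charge. The labelled atoms are C5, the carbon bearing the methyl group and the chlorine atom, C2, the carbonyl carbon, C3, the methylene carbon, and O4, the formaldehyde oxygen; C5-C3 and C2-O4 form, while C5-C2 and C3-O4 drop to single bonds. Signs aside, the labelled atoms bear about as much charge at the transition state as at the reactant end of the path. In every 100 steps computed alike whose labelled atoms bear about as much charge, signs aside, at the transition state, acetonitrile in the conductor-like model lowers the barrier in 51, raises it in 16 and leaves it about the same in 33: this step belongs to the 51 with the lower barrier; in SMD acetonitrile lowers this step's barrier.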